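The forecaster could see the two drawn structures, the list of bonds that change and the kind of quantity asked for; it could see no energy, no distance and no frequency. The reactant `CC1=C[CH:7]([C-:2]=[NH2+:1])[C:8](=O)N1` is a five-membered lactam ring. Its ring carbon C7 bears one hydrogen and an exocyclic two-atom unit, in which C2 is drawn with a negative formal charge and N1 with a positive one. C7 is also bonded to the carbonyl carbon C8. The product `Cc1c[cH:7][c:2]([NH2:1])[c:8](=O)[nH]1` is a six-membered ring with an amino group on C2. Between the two drawings, C8-C2 forms and C8-C7 breaks, so the carbonyl carbon moves from C7 to its neighbour C2 and the ring takes up one further atom. C2, C7 and C8 make up a ring of three atoms at the saddle point.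

From the structures the forecaster reasoned that the carbon C2 would act as a nucleophile toward the carbonyl carbon C8. It thought that the amide nitrogen and the carbonyl oxygen could take up charge arising at C8 in the bridged arrangement. The forecaster expected a strongly energy-releasing step, since the product ring would be stabilised by cyclic delocalisation. The forecaster inferred that the transition state should therefore come early, that the new bond would still be long there, and that the breaking bond would be stretched only slightly from a single bond. The forecaster judged that a carbonyl carbon should migrate readily in a rearrangement of this kind, and it expected a low barrier on that ground.

Geometry comes before energy in what the calculation gives. According to it, the path runs in one stage, and the saddle point carries a single imaginary frequency of 585i cm-1. The breaking bond starts from a C8-C7 distance of 1.54 Å at the reactant end of the path, and the new bond ends at a C8-C2 distance of 1.47 Å at the product end of the path. At the saddle point itself, C8-C2 at the transition state, 1.79 Å, and C8-C7, 1.78 Å, are about the same. For the electronic description of the bonds, by bond order is meant the Wiberg bond order in the IAO basis, by charge the IAO charge, at B3LYP-D3(BJ)/def2-SVP. The calculation gives a C8-C2 bond order of 0.51 at the transition state and a C8-C7 bond order of 0.56. Counted over both bonds, the two forming and breaking bonds have made 44% of their change in bond order on average. The bond from C2 to the nitrogen and the bond from C2 to C7 take part as well: the calculation gives a C2-N1 bond order of 1.45 and a C2-C7 bond order of 1.23.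

The energies need a convention: the level is ωB97M-V/def2-TZVP//B3LYP-D3(BJ)/def2-SVP in the gas phase and the energies are given in electronic energy, unless something else is named; a barrier is counted from the minimum at the reactant end of the path. For the climb, the same saddle point gives a barrier in electronic energy above the minimum at the reactant end of the path in the gas phase of 25.6 kcal/mol at B3LYP-D3(BJ)/def2-SVP, 26.2 kcal/mol at M06-2X/def2-TZVP and 27.7 kcal/mol at ωB97M-V/def2-TZVP. For the whole step the calculation gives a reaction energy of -51.0 kcal/mol in electronic energy between the minima at the two ends of the path at ωB97M-V/def2-TZVP//B3LYP-D3(BJ)/def2-SVP in the gas phase.

The verdicts can now be taken item by item. On the position of the saddle point along the path: the blind forecast that the transition state would be early does not hold: this is a central transition state. On the new bond: the blind forecast of 2.05 Å for C8-C2 at the transition state came out 0.26 Å too long. On the breaking bond: the forecast of 1.70 Å for C8-C7 came out 0.08 Å too short, which counts as a hit. On the height of the climb: the blind forecast of 14.0 kcal/mol for the barrier in electronic energy above the minimum at the reactant end of the path at ωB97M-V/def2-TZVP//B3LYP-D3(BJ)/def2-SVP in the gas phase came out 13.7 kcal/mol too low.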